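The bonds that have to be made and broken stand in the labelled reaction `Brc1ccc([C:7](=[O:5])[N-:2][N+:8]#[C:9]c2ccccc2)cc1>>Brc1ccc(-[c:7]2[o:5][c:9](-c3ccccc3)[n:8][n:2]2)cc1`. One bond has to be made, C9-O5, and none of the drawn bonds is broken outright. The drawn orders of three other bonds change in the same step: C7-O5 drops to a single bond, N2-C7 rises to a double bond, and C9-N8 drops from a triple to a double bond. In the reactant, C7 carries O5, N2 and the bromophenyl ring. N2 has the formal negative charge and is bonded to N8, which has the formal positive charge, and N8 is triply bonded to C9, which bears the phenyl ring. O5 and C9 are the two ends of the chain O5, C7, N2, N8, C9, and the new bond joins those ends. The drawn product holds a five-membered ring of one oxygen, two nitrogens and two carbons, and it bears no formal charge.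

The step drawn here, read from left to right, is a ring closure of an N-acyl nitrile imine to a 1,3,4-oxadiazole.

The saddle point of this step and the minima on both sides were optimised at B3LYP-D3(BJ)/def2-SVP in gas phase, and every other level here is a single point on those geometries. How high is the saddle point above the reactant? How far does that number differ from level to level, and how far does the reaction energy differ? Unless something else is named, an energy here is an electronic energy at B3LYP-D3(BJ)/def2-SVP in the gas phase, and a barrier is counted from the reactant at its lowest located minimum.

The shifts come first, beginning with a change of functional on the same basis set. Going from B3LYP-D3(BJ)/def2-SVP to PBE0-D3(BJ)/def2-SVP//B3LYP-D3(BJ)/def2-SVP, in electronic energy in the gas phase, moves the barrier, counted from the reactant at its lowest located minimum, by 0.5 kcal/mol, which counts as about the same. The next level returns to the original functional and changes the basis set. Going from B3LYP-D3(BJ)/def2-SVP to B3LYP-D3(BJ)/6-31G(d)//B3LYP-D3(BJ)/def2-SVP, in electronic energy in the gas phase, lowers the barrier, counted from the reactant at its lowest located minimum, by 1.9 kcal/mol. The remaining level keeps that basis set and omits the dispersion term. Going from B3LYP-D3(BJ)/def2-SVP to B3LYP/6-31G(d)//B3LYP-D3(BJ)/def2-SVP, in electronic energy in the gas phase, moves the barrier, counted from the reactant at its lowest located minimum, by 0.7 kcal/mol, which counts as about the same.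

Now the barriers themselves, in the same order of levels. The step has a barrier in electronic energy above the reactant at its lowest located minimum at B3LYP-D3(BJ)/def2-SVP in the gas phase that comes to 6.6 kcal/mol. Next comes a barrier in electronic energy above the reactant at its lowest located minimum at PBE0-D3(BJ)/def2-SVP//B3LYP-D3(BJ)/def2-SVP in the gas phase that comes to 7.1 kcal/mol. The third entry is a barrier in electronic energy above the reactant at its lowest located minimum at B3LYP-D3(BJ)/6-31G(d)//B3LYP-D3(BJ)/def2-SVP in the gas phase that comes to 4.7 kcal/mol. The series closes with a barrier in electronic energy above the reactant at its lowest located minimum at B3LYP/6-31G(d)//B3LYP-D3(BJ)/def2-SVP in the gas phase that comes to 5.9 kcal/mol.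

The reaction energies remain, again in that order. The two sides of the step are separated by a -31.5 kcal/mol reaction energy in electronic energy between the separate, relaxed molecules of the two sides at B3LYP-D3(BJ)/def2-SVP in the gas phase. The second entry is a -35.8 kcal/mol reaction energy in electronic energy between the separate, relaxed molecules of the two sides at PBE0-D3(BJ)/def2-SVP//B3LYP-D3(BJ)/def2-SVP in the gas phase. After it stands a -34.8 kcal/mol reaction energy in electronic energy between the separate, relaxed molecules of the two sides at B3LYP-D3(BJ)/6-31G(d)//B3LYP-D3(BJ)/def2-SVP in the gas phase. The series ends with a -33.8 kcal/mol reaction energy in electronic energy between the separate, relaxed molecules of the two sides at B3LYP/6-31G(d)//B3LYP-D3(BJ)/def2-SVP in the gas phase.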